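Which bonds have to be made and broken in `C/[CH:2]=[CH:6]\[O:7][B:4](C)C.C[CH:1]=[O:3]>>C[C@H:2]([CH:6]=[O:7])[C@@H:1](C)[O:3][B:4](C)C`, and what is each molecule on the two sides?

Two bonds have to be made, C2-C1 and B4-O3, and one has to be broken, O7-B4. The step drawn here, read from left to right, is an aldol addition of a boron enolate to an aldehyde over a ring of six in which boron passes from the enolate's oxygen to the aldehyde's.

Take the left side one molecule at a time. The enolate is `C/[CH:2]=[CH:6]\[O:7][B:4](C)C`: C2 and C6 are joined by a double bond, O7 stands on C6, and boron, B4, stands on O7. A methyl group sits on C2, and B4 carries two methyl groups. As drawn, the methyl group on C2 and O7 stand cis across the double bond. The aldehyde is `C[CH:1]=[O:3]`, with C1 as its carbonyl carbon, O3 as its carbonyl oxygen and a methyl group on C1.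

The right side holds one molecule, `C[C@H:2]([CH:6]=[O:7])[C@@H:1](C)[O:3][B:4](C)C`. It is an aldehyde again, now at C6: C6-O7 rises to a double bond, and C2-C6 drops to a single bond. O3-C1 drops to a single bond as well. The aldehyde group of the product, C6 with O7, stands on C2, next to C1, which bears O3. C2 and C1 are drawn as stereocentres, with a configuration written at each. Neither side carries a formal charge.

The class is one in which two molecules become one; energies, geometries and harmonic frequencies alike come from B3LYP-D3(BJ)/def2-SVP, gas phase; a reaction energy here is the product side's energy less the reactant side's, taken between the separate, relaxed molecules of the two sides; 298.15 K, every species an ideal gas at 1 atm; the entropy term means minus the temperature times the entropy of the product side less that of the reactant side, so lost entropy shows as a plus. This step's reaction energy: -25.4 kcal/mol in electronic energy, -8.9 kcal/mol in free energy; the correction is +16.5 kcal/mol. The entropy term alone comes to +13.8 kcal/mol: the product is one molecule where two moved and turned freely, and that motion is now vibration; the remaining +2.7 kcal/mol of the correction comes from zero-point energy and thermal enthalpy. Whatever the class, over 30,148 computed steps in which two molecules become one, the largest with 28 non-hydrogen atoms, the corrections centre on a median of +18.1 kcal/mol, with four in five between +16.0 kcal/mol and +19.8 kcal/mol; so the rule by the count of molecules reads, for a step of no known class: its electronic reaction energy plus 18.1 kcal/mol, with 2.1 kcal/mol as the margin. That margin comes from the classes counted, most of them cycloadditions, and does not hold for every class: many steps that join two molecules add only about 15 kcal/mol. In this class by itself 70 steps are counted: a median correction of +16.3 kcal/mol, with four in five from +15.0 kcal/mol to +16.9 kcal/mol; the step told here stands inside that range. On a further step of the class the estimate of the reaction energy in free energy is its electronic reaction energy plus 16.3 kcal/mol, with a margin of 1.3 kcal/mol, that range's farthest reach from its median, which covers at least four in five of the counted steps; a margin here is on the correction alone, not on the reaction energy's own accuracy. For this step the count of molecules alone leads to -7.3 kcal/mol, the calculation to -8.9 kcal/mol: a gap of 1.6 kcal/mol, inside the count's margin of 2.1 kcal/mol. The class's rule, worked likewise: -25.4 kcal/mol plus 16.3 kcal/mol gives -9.1 kcal/mol, and that lies 0.2 kcal/mol from the computed -8.9 kcal/mol, inside the class's margin of 1.3 kcal/mol; the nearer estimate is the class's.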